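The forecaster in this case worked from a narrow view. It had the structures, the bonds that change, the level of theory, the medium and the question put to it. It had no energy, no distance, no bond order and no charge from the calculation, so whatever it said about the barrier or the transition state came from the drawing alone.

That drawing is `C[BH-:9](C)[O+:2]=[CH:7]Cc1ccc(F)cc1>>C[B:9](C)[O:2][CH2:7]Cc1ccc(F)cc1`. The step drawn here, read from left to right, is a hydride shift from boron to carbon in the Lewis adduct of a borane and a carbonyl compound. In the reactant, `C[BH-:9](C)[O+:2]=[CH:7]Cc1ccc(F)cc1`, B9 carries two methyl groups, the hydrogen H9 and the oxygen O2, with a formal negative charge on boron. O2 bears a formal positive charge and is doubly bonded to C7. C7 carries one hydrogen of its own and a methylene group, and that methylene leads to a benzene ring with fluorine in the para position. In the product, `C[B:9](C)[O:2][CH2:7]Cc1ccc(F)cc1`, no formal charge remains. The former H9 now stands on C7, and boron keeps its two methyl groups and its bond to O2. As drawn, H9-C7 forms, B9-H9 breaks, and C7-O2 drops to a single bond.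

From these structures the forecaster began with the reacting atoms. It pictured the hydride on B9 as already positioned next to C7 through the short boron-oxygen linkage. It reasoned that the shift would need little beyond a bending of the hydride toward C7 and a stretching of the boron-hydrogen bond. It thought the two methyl groups on boron would make the hydride easier to release. The forecaster argued that a four-center arrangement should exact a cost. It also argued that a highly electrophilic carbon paired with a nucleophilic hydride should keep that cost in check. Those considerations were weighed into a single estimate of the barrier.

For the shape of the transition state the forecaster looked to the two ends of the step. It expected the step to be strongly exergonic, since both formal charges would vanish in the neutral product. With so electrophilic an acceptor as well, the transition state should come early. The forecaster expected the boron-hydrogen bond to be only moderately stretched from its normal value. It expected the forming carbon-hydrogen bond to be still long, and C7 to be only beginning to pyramidalize.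

The energies come first. What follows is free energy (low modes after Grimme, 1 M) at ωB97X-D/def2-TZVP on geometries from B3LYP-D3(BJ)/def2-SVP in the gas phase wherever nothing else is named, with each barrier counted from the minimum at the reactant end of the path. The path runs in one stage. The calculation gives a barrier of 9.7 kcal/mol in free energy (low modes after Grimme, 1 M) above the minimum at the reactant end of the path at ωB97X-D/def2-TZVP//B3LYP-D3(BJ)/def2-SVP in the gas phase. The blind forecast of 10.0 kcal/mol for the barrier in free energy (low modes after Grimme, 1 M) above the minimum at the reactant end of the path at ωB97X-D/def2-TZVP//B3LYP-D3(BJ)/def2-SVP in the gas phase came out 0.3 kcal/mol too high, which counts as a hit. The step as a whole comes with a reaction energy in free energy (low modes after Grimme, 1 M) between the minima at the two ends of the path at ωB97X-D/def2-TZVP//B3LYP-D3(BJ)/def2-SVP in the gas phase that comes to -46.2 kcal/mol.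

The geometry can now be taken one bond at a time. On the carbon side, the optimised structures show H9-C7 measuring 1.93 Å at the transition state. The forecast of 1.45 Å for H9-C7 came out 0.48 Å too short. Set beside that stands H9-C7 measuring 1.10 Å at the product end of the path. On the boron side, the computed path has B9-H9 measuring 1.23 Å at the reactant end of the path and B9-H9 measuring 1.25 Å at the transition state. The forecast of 1.35 Å for B9-H9 came out 0.10 Å too long, which counts as a hit.

For the electronic structure along the path, bond orders are Wiberg bond orders in the IAO basis and charges are IAO charges, at B3LYP-D3(BJ)/def2-SVP. The two bonds to the migrating hydrogen show an H9-C7 bond order of 0.10 at the transition state and a B9-H9 bond order of 0.80. The two bonds to oxygen show a C7-O2 bond order of 1.54 and a B9-O2 bond order of 0.38. The charges are best read in pairs, each atom beside its own starting value. Boron carries a charge of 0.09 e on B9 at the reactant end of the path and a charge of 0.17 e on B9 at the transition state. The migrating hydrogen carries a charge of -0.07 e on H9 at the reactant end of the path and a charge of -0.02 e on H9 at the transition state. The receiving carbon carries a charge of 0.29 e on C7 at the reactant end of the path and a charge of 0.31 e on C7 at the transition state.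

There remains the position of the saddle point along the path. H9-C7 has covered 10% of the way to its product bond order, and B9-H9 has covered 15% of the way to its product bond order. On average the two forming and breaking bonds stand at 13% of their change in bond order. The blind forecast that the transition state would be early holds: the transition state is early.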